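Question: for the step `C[N-:8][N+:3]#[C:6]C(F)(F)F.C1COC(C[C:2]#[CH:9])O1>>C[n:8]1[n:3][c:6](C(F)(F)F)[c:2](CC2OCCO2)[cH:9]1`, what happens along the path, where does the transition state lie, and how high is the barrier?

C6-C2 and N8-C9 are the two bonds that have to be made; as drawn, none breaks. In `C[N-:8][N+:3]#[C:6]C(F)(F)F` a methyl group stands on N8, which carries the formal negative charge. N8 is bonded to N3, which carries the formal positive charge, and a triple bond joins N3 to C6, which bears the trifluoromethyl group. In `C1COC(C[C:2]#[CH:9])O1` a triple bond joins C2 and C9; C9 bears a hydrogen and C2 bears a methylene group. The side chain ends in a five-membered ring holding two oxygen atoms. On the right of the arrow, the atoms N8, N3, C6, C2 and C9 make up a new ring of five atoms, with C6 bonded to C2 and N8 bonded to C9. That ring carries the methyl group on N8, the trifluoromethyl group on C6, the side chain on C2 and the hydrogen on C9. C6-N3 and C2-C9, drawn triple on the left, are ring bonds on the right. As drawn, from left to right, this step is a 1,3-dipolar cycloaddition of a nitrile imine to an alkyne.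

The path can now be followed. Unless something else is named, an energy here is an electronic energy at B3LYP-D3(BJ)/def2-SVP in the gas phase, and a barrier is counted from the complex of the two partners. By bond order is meant the Wiberg bond order in the IAO basis, by charge the IAO charge.

Where on the path does the transition state lie? The transition state is reached at 21% of the stretch of the path in which the bonds change. The bonds to look at there are C6-C2 and N8-C9. The point at 21% of the stretch of the path in which the bonds change has an electronic energy at B3LYP-D3(BJ)/def2-SVP in the gas phase of 10.3 kcal/mol above the complex of the two partners, with 2.38 Å for C6-C2 (bond order 0.22), 2.35 Å for N8-C9 (0.21).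

How high is the barrier? The calculation gives a 10.3 kcal/mol barrier above the complex of the two partners, in electronic energy at B3LYP-D3(BJ)/def2-SVP in the gas phase. Beside it stands a 12.9 kcal/mol barrier above the complex of the two partners, in electronic energy at ωB97M-V/def2-TZVP//B3LYP-D3(BJ)/def2-SVP in the gas phase.

How far have the bond changes come at the transition state? Judged by how far the bond changes have come at the transition state, 16% on average (under 40% early, over 60% late), the transition state is early; the per cent of the stretch says where it lies on the way, which is another measure. Has one of the new bonds come further there? C6-C2 and N8-C9 are about equally far along at the transition state.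

Along the whole path, do C6-C2 and N8-C9 change together or one after the other? Along the path C6-C2 and N8-C9 change together. Bond by bond, C6-C2 reaches half of its change at 48% of the stretch of the path in which the bonds change, and N8-C9 reaches half of its change at 49% of that stretch. Along the path the bonds change in one stage.

Now look again at C6-C2 and N8-C9. The point at 97% of the stretch of the path in which the bonds change has an electronic energy at B3LYP-D3(BJ)/def2-SVP in the gas phase of 90.5 kcal/mol below the complex of the two partners, with 1.49 Å for C6-C2 (bond order 1.22), 1.41 Å for N8-C9 (1.20). The point at 97% of that stretch is not the path's end: its energy stands 20.1 kcal/mol above the minimum at the product end of the path. The step has a reaction energy between the minima at the two ends of the path, in electronic energy at B3LYP-D3(BJ)/def2-SVP in the gas phase that comes to -110.6 kcal/mol.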